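Start with the drawn structures: `c1cc(ccc1-c1[c:1]([nH:6]cc(Nc2ccccc2)c1)=[O:9])F.C[OH:3]>>c1cc(Nc2cc(-c3ccc(F)cc3)[c:1]([OH:9])[n:6]c2)ccc1.C[OH:3]`. On the left N6 bears H6, and C1 carries O9 as a carbonyl group. On the right N6 bears no hydrogen, and O9 bears the former H3. Methanol enters with H3 on O3 and leaves with the former H6 on O3. The ring also carries a fluorophenyl group, on the carbon beside C1, and an anilino group.

Which bonds change? N6-H6 and H3-O3 break, O9-H3 and H6-O3 form, and O9-C1 drops to a single bond.

As drawn, the step is a proton shift from a nitrogen to the oxygen of the carbonyl group beside it, with methanol carrying the proton.

How high should the barrier be? The forecaster was shown the structures, the changing bonds, the method and what was asked, and no number. The forecaster reasoned that methanol would bridge N6 and O9 in a cyclic arrangement. It argued that a direct shift without the bridge would cost far more. It judged that the relay would ease that cost. The forecaster thought the anilino group should make O9 slightly more basic. It reasoned that this might lower the barrier a little.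

Where should H6 sit at the transition state? The forecaster expected H6 to lie near the centre between N6 and O3. The forecaster expected the bond to O3 to be the shorter of the two. It reasoned that bonds to oxygen would be inherently shorter and that methanol would be strongly engaged.

Now the energies. Barriers are counted from the complex of the two partners, as gas-phase electronic energy. The coordinates and energies were obtained with a neural network potential, OrbMol v2. The potential imitates ωB97M-V with def2-TZVPD. Electronic energies were corrected by a small network trained on like steps at the potential's target DFT level. For the balance between the two sides, the computation finds a 0.3 kcal/mol reaction energy from the first minimum to the last, where the products stay together as one complex. The height of the step comes out as a 14.1 kcal/mol barrier. The blind guess of 13.0 kcal/mol for the barrier proved 1.1 kcal/mol too low. The barrier is counted from one conformer and arrangement of the partners, and a lower one may exist.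

What does the transition state look like? The bond orders are Wiberg values, from GFN2-xTB. The carbonyl bond there has an O9-C1 bond order of 1.33 at the saddle.

What of H3, between O3 and O9? The reactant carries H3-O3 of length 0.98 Å at the start of the path, and the saddle point shows H3-O3 at 1.20 Å at the saddle point. The product carries O9-H3 of length 0.99 Å at the product end, and the saddle point shows O9-H3 of length 1.22 Å at the saddle point. The bond orders of this pair at the transition state are an H3-O3 bond order of 0.44 and an O9-H3 bond order of 0.40.

And H6, between N6 and O3? Its two bonds at the transition state have an N6-H6 bond order of 0.47 and an H6-O3 bond order of 0.40. The product carries an H6-O3 separation of 0.98 Å at the end of the path, and the saddle point shows H6-O3 measuring 1.25 Å at the transition state. The guess of 1.20 Å for H6-O3 turned out 0.05 Å too short. The reactant carries N6-H6 of length 1.02 Å at the reactant end of the path, and the saddle point shows N6-H6 at 1.25 Å at the saddle point. The guess of 1.27 Å for N6-H6 lay 0.02 Å too long. Electronic energies include no zero-point energy, while a hydrogen moves in this step.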